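Let us read the board from left to right: `C[Si](C)(C)O[CH2:2][CH2:4][S@@:3](C)=[O:8]>>C[S:3][OH:8].C[Si](C)(C)O[CH:2]=[CH2:4]`. On the left stands a two-carbon chain. C2 carries an oxygen, which in turn carries a silicon with three methyl groups, and C2 also holds the hydrogen H2. C4 is a methylene carbon bonded to the sulfur S3, and S3 bears a methyl group and the oxygen O8. Now trace the atoms along the chain: O8 on S3, S3 on C4, C4 on C2, H2 on C2. As drawn, from left to right, this step is a sulfoxide syn elimination.

What must change can be read off the two sides. H2-O8 forms. H2-C2 breaks, and C4-S3 breaks. C2-C4 rises to a double bond, and S3-O8 drops to a single bond. The sulfur leaves with its methyl group and with O8, which now holds the former H2, as `CSO`. The silicon and its oxygen stay with the two carbons in `C=CO[Si](C)(C)C`.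

How high is the saddle point between these two sides, and how far does that number differ from one level of theory to the next? The saddle point and the minima on both sides were optimised at B3LYP-D3(BJ)/def2-SVP. Every other level we take up today is a single point on those structures. Unless something else is named, an energy here is an electronic energy at B3LYP-D3(BJ)/def2-SVP in the gas phase, and a barrier is counted from the reactant at its lowest located minimum. The climb comes out as a barrier of 27.3 kcal/mol in electronic energy above the reactant at its lowest located minimum at B3LYP-D3(BJ)/def2-SVP in the gas phase. For the step as a whole we write down a reaction energy in electronic energy between the separate, relaxed molecules of the two sides at B3LYP-D3(BJ)/def2-SVP in the gas phase that comes to 11.7 kcal/mol.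

What happens when we change the basis set alone? That takes us to B3LYP-D3(BJ)/def2-TZVP. The calculation puts the climb at a barrier of 33.8 kcal/mol in electronic energy above the reactant at its lowest located minimum at B3LYP-D3(BJ)/def2-TZVP//B3LYP-D3(BJ)/def2-SVP in the gas phase. Beside it we place a reaction energy in electronic energy between the separate, relaxed molecules of the two sides at B3LYP-D3(BJ)/def2-TZVP//B3LYP-D3(BJ)/def2-SVP in the gas phase that comes to 16.1 kcal/mol. In electronic energy in the gas phase, the change from B3LYP-D3(BJ)/def2-SVP to B3LYP-D3(BJ)/def2-TZVP//B3LYP-D3(BJ)/def2-SVP raises the barrier, counted from the reactant at its lowest located minimum, by 6.5 kcal/mol.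

Now we go back to the basis set we began with and change the functional, which brings us to ωB97X-D/def2-SVP. Here the climb is a barrier of 32.6 kcal/mol in electronic energy above the reactant at its lowest located minimum at ωB97X-D/def2-SVP//B3LYP-D3(BJ)/def2-SVP in the gas phase. The step as a whole has a reaction energy in electronic energy between the separate, relaxed molecules of the two sides at ωB97X-D/def2-SVP//B3LYP-D3(BJ)/def2-SVP in the gas phase that comes to 10.8 kcal/mol. In electronic energy in the gas phase, the change from B3LYP-D3(BJ)/def2-SVP to ωB97X-D/def2-SVP//B3LYP-D3(BJ)/def2-SVP raises the barrier, counted from the reactant at its lowest located minimum, by 5.3 kcal/mol.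

The remaining name on the board, M06-2X/6-31G(d), differs from where we began in functional and basis set alike. What does it give for the same saddle point? We write a barrier of 35.8 kcal/mol in electronic energy above the reactant at its lowest located minimum at M06-2X/6-31G(d)//B3LYP-D3(BJ)/def2-SVP in the gas phase. For the two sides we note a reaction energy in electronic energy between the separate, relaxed molecules of the two sides at M06-2X/6-31G(d)//B3LYP-D3(BJ)/def2-SVP in the gas phase that comes to 14.2 kcal/mol. In electronic energy in the gas phase, the change from B3LYP-D3(BJ)/def2-SVP to M06-2X/6-31G(d)//B3LYP-D3(BJ)/def2-SVP raises the barrier, counted from the reactant at its lowest located minimum, by 8.5 kcal/mol.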